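`N#C[C:6](=O)[CH:7]=[O:9]`

The ring of atoms in which the bonds change holds three atoms at the saddle point, C6, C7 and O9, in the step `N#C[C:6](=O)[CH:7]=[O:9]>>N#C[C:6](=O)[O+:9]=[CH-:7]`. The steps classed with this one are steps that start from one molecule, taken from two public data sets and computed anew; they share one pattern of bonds with it: a carbon-oxygen bond forms and a carbon-carbon bond breaks. In the steps of one class the same bonds change and the same ones share an atom; the members have at most 9 non-hydrogen atoms. The reactant is an open chain of six non-hydrogen atoms with two carbonyl groups on adjacent carbons. C6 is the carbonyl carbon of the first group: it bears a doubly bonded oxygen, a cyano group and C7. C7 is the carbon of a formyl group: it bears one hydrogen and the doubly bonded O9, and C6 is its only carbon neighbour. In the reactant O9 has no bond to C6, and none of the three reacting atoms carries a formal charge. In the step, the formyl oxygen O9 attaches to the neighbouring carbonyl carbon: O9-C6 forms. C7-C6 breaks, and the bond between the two carbons of the chain is gone. What is new in the product is an oxygen bridge: O9 bears a positive formal charge and is bonded to both C6 and C7. C7 bears a negative formal charge beside its one hydrogen, and the molecule as a whole is neutral. C6 has O9 in the place of C7, beside its cyano group and its doubly bonded oxygen. In this class one molecule passes through the saddle point; level, geometries and harmonic frequencies: B3LYP-D3(BJ)/def2-SVP; an ideal gas, 298.15 K, 1 atm; barriers count from the minimum at the reactant end of the path. To reach a free energy of activation the electronic barrier is corrected for zero-point energy, for thermal enthalpy and, through minus the temperature times its change, for entropy. A correction of -1.1 kcal/mol leads from this step's barrier of 68.3 kcal/mol in electronic energy to 67.2 kcal/mol in free energy. The class is counted over 44 steps: their median correction is -2.0 kcal/mol, and four in five of them fall between -2.9 kcal/mol and -1.0 kcal/mol; the step told here lies inside that range. On a further step of the class take 2.0 kcal/mol off the electronic barrier and keep a margin of 1.0 kcal/mol: that held in at least four of five counted steps. Checked on this step itself: 66.3 kcal/mol from the rule, 67.2 kcal/mol from the calculation, a distance of 0.9 kcal/mol, inside the margin.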